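In `COC[N+:5]([CH-:2][CH:4]=[CH2:8])=[CH2:1]>>COC[N:5]1[CH:2]=[CH:4][CH2:8][CH2:1]1`, N5 of the open-chain reactant carries the formal positive charge, a methoxymethyl group, and a double bond to C1, a methylene end with two hydrogens. Its other neighbour, C2, carries one hydrogen and the formal negative charge, and it bears a vinyl group built from C4 and the methylene end C8. The step drawn here, read from left to right, is a 1,5-electrocyclisation of a C-vinyl azomethine ylide. The new bond on the product side is C1-C8, which joins the two methylene ends. No bond breaks as drawn. N5-C1 drops to a single bond, C4-C8 drops to a single bond, and C2-C4 rises to a double bond. The product `COCN1C=CCC1` is a neutral five-membered ring of one nitrogen and four carbons, with one carbon-carbon double bond attached to the nitrogen, which bears the methoxymethyl group. Reaction energies are differences between the reactant and the product, each at its lowest located minimum; electronic energies in the gas phase are used throughout; both levels are run on one set of geometries, from B3LYP-D3(BJ)/def2-SVP. This step's reaction energy reads -42.0 kcal/mol at M06-2X/def2-TZVP and -45.5 kcal/mol at ωB97M-V/def2-TZVP; the shift is -3.5 kcal/mol. Over 124 counted steps of this class, the shift has its median at -3.5 kcal/mol; -4.4 kcal/mol to -2.1 kcal/mol holds eight of ten; this step, one of those counted, lies inside that span. As to a further step of the class, take 3.5 kcal/mol off its reaction energy at M06-2X/def2-TZVP to estimate the one at ωB97M-V/def2-TZVP, give or take 1.4 kcal/mol, as far as that span reaches from the median; such a margin covers the move from one level to the other and says nothing of the error left at the second. On this step -42.0 kcal/mol less 3.5 kcal/mol gives -45.5 kcal/mol, which is the value computed at ωB97M-V/def2-TZVP to the tenth.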